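Which bonds have to be made and broken in `C[C-:1]([CH:4]=[CH2:3])[N+:2]#[C:8]C1CCCC1>>C[C:1]1=[CH:4][CH2:3][C:8](C2CCCC2)=[N:2]1`? C8-C3 is the one bond to be made, and none has to be broken outright. C1-C4 rises to a double bond, C4-C3 drops to a single bond and N2-C8 drops from a triple to a double bond. C3, the methylene end of the vinyl group on C1, is the atom that bonds to C8.

What does the product look like? A ring of five atoms closes: C1, C4, C3, C8 and N2. The methyl group stays on C1 and the cyclopentyl group stays on C8. In the reactant C1 bears the formal negative charge and N2 the formal positive one, and the product carries neither. As drawn, from left to right, this step is a 1,5-electrocyclisation of a C-vinyl nitrile ylide.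

Where do the structures come from? The saddle point and the minima on both sides were optimised at B3LYP-D3(BJ)/def2-SVP, the geometry's own level. Every other level in what comes next is a single-point energy on those optimised structures.

How high is the barrier to making C8-C3 at the geometry's own level, and what is the energy of the whole step? The setting, unless another is named: electronic energy, B3LYP-D3(BJ)/def2-SVP, the gas phase, with a barrier measured from the reactant at its lowest located minimum. The calculation arrives at a barrier of 13.1 kcal/mol at B3LYP-D3(BJ)/def2-SVP in the gas phase, in electronic energy, above the reactant at its lowest located minimum. Beside it stands a reaction energy of -41.7 kcal/mol at B3LYP-D3(BJ)/def2-SVP in the gas phase, in electronic energy, between the reactant and the product, each at its lowest located minimum.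

What do other levels give on those structures? Taking them one at a time, the step has a barrier of 12.6 kcal/mol at B3LYP/6-31G(d)//B3LYP-D3(BJ)/def2-SVP in the gas phase, in electronic energy, above the reactant at its lowest located minimum. For the whole step there is a reaction energy of -43.8 kcal/mol at B3LYP/6-31G(d)//B3LYP-D3(BJ)/def2-SVP in the gas phase, in electronic energy, between the reactant and the product, each at its lowest located minimum. Set against B3LYP-D3(BJ)/def2-SVP, B3LYP/6-31G(d)//B3LYP-D3(BJ)/def2-SVP moves the barrier, counted from the reactant at its lowest located minimum, by 0.5 kcal/mol: the two values count as about the same; both barriers are in electronic energy in the gas phase.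

What comes of changing both functional and basis set? This step then carries a barrier of 11.1 kcal/mol at PBE0-D3(BJ)/def2-TZVP//B3LYP-D3(BJ)/def2-SVP in the gas phase, in electronic energy, above the reactant at its lowest located minimum. Its overall energy comes out as a reaction energy of -48.0 kcal/mol at PBE0-D3(BJ)/def2-TZVP//B3LYP-D3(BJ)/def2-SVP in the gas phase, in electronic energy, between the reactant and the product, each at its lowest located minimum. Set against B3LYP-D3(BJ)/def2-SVP, PBE0-D3(BJ)/def2-TZVP//B3LYP-D3(BJ)/def2-SVP lowers the barrier, counted from the reactant at its lowest located minimum, by 2.0 kcal/mol; both barriers are in electronic energy in the gas phase.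

And at the remaining level on these structures? Here the step has a barrier of 9.9 kcal/mol at ωB97M-V/def2-TZVP//B3LYP-D3(BJ)/def2-SVP in the gas phase, in electronic energy, above the reactant at its lowest located minimum. Its overall energy is a reaction energy of -51.1 kcal/mol at ωB97M-V/def2-TZVP//B3LYP-D3(BJ)/def2-SVP in the gas phase, in electronic energy, between the reactant and the product, each at its lowest located minimum. Set against B3LYP-D3(BJ)/def2-SVP, ωB97M-V/def2-TZVP//B3LYP-D3(BJ)/def2-SVP lowers the barrier, counted from the reactant at its lowest located minimum, by 3.2 kcal/mol; both barriers are in electronic energy in the gas phase.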